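What happens to the barrier of this ring closure when the fluoro group on the aldehyde partner is replaced by a dimethylcarbamoyl group? The answer starts from the reaction of the fluoro member, `O=C[C:1]([CH:5]=[CH2:4])=[CH2:7].FC[CH:3]=[O:6]>>O=C[C:1]1=[CH:5][CH2:4][C@H:3](CF)[O:6][CH2:7]1`. The diene `O=C[C:1]([CH:5]=[CH2:4])=[CH2:7]` carries a formyl group on C1 and has its two ends at C4 and C7. The aldehyde `FC[CH:3]=[O:6]` offers C3 and O6. Two bonds form, C4-C3 and C7-O6, and a six-membered ring closes. In the drawn product, C5-C1 rises to a double bond, while C4-C5, C1-C7 and C3-O6 each drop to a single bond.

The dimethylcarbamoyl member keeps the same diene and takes `CN(C)C(=O)C[CH:3]=[O:6]` as its aldehyde. The changed group stands on the methylene carbon bonded to C3. That carbon is itself no reacting atom; it lies next to C3, an atom that gains a bond.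

Three questions are open. Does the barrier move with the group, and in which direction? Do the new bonds C4-C3 and C7-O6 look different at the transition state from one member to the other? Does the energy of the whole step change?

The level is ωB97M-V/def2-TZVP//B3LYP-D3(BJ)/def2-SVP in the gas phase, the energies are given in electronic energy and a barrier is counted from the separated molecules, unless something else is named. In the calculation, from the dimethylcarbamoyl member to the fluoro member the barrier in electronic energy above the separated molecules at ωB97M-V/def2-TZVP//B3LYP-D3(BJ)/def2-SVP in the gas phase goes up by 1.2 kcal/mol, from 19.7 kcal/mol to 20.9 kcal/mol.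

Now the transition states. By bond order is meant the Wiberg bond order in the IAO basis, at B3LYP-D3(BJ)/def2-SVP. In each member the reacting atoms form a ring of six atoms at the transition state, and the shape is exo. The change was made beside C3. The bond to ask about is therefore the new one at that carbon, C4-C3, and then C7-O6, at the other end of the forming ring. The two members are about the same in the C4-C3 distance, the C7-O6 distance, the mean share of their change in bond order that the two forming bonds have made and the synchronicity, all at the transition state.

Where does the step end? The fluoro member arrives at `O=C[C:1]1=[CH:5][CH2:4][C@H:3](CF)[O:6][CH2:7]1` and the dimethylcarbamoyl member at `CN(C)C(=O)C[C@H:3]1[CH2:4][CH:5]=[C:1](C=O)[CH2:7][O:6]1`, each with the new ring and with the formyl group still on C1. The reaction energy in electronic energy between the separate, relaxed molecules of the two sides at ωB97M-V/def2-TZVP//B3LYP-D3(BJ)/def2-SVP in the gas phase for the dimethylcarbamoyl member, -33.2 kcal/mol, and that for the fluoro member, -33.8 kcal/mol, are about the same.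

Last comes the pair of barriers from the method that produced the geometries. The barrier in electronic energy above the separated molecules at B3LYP-D3(BJ)/def2-SVP in the gas phase for the dimethylcarbamoyl member, 13.4 kcal/mol, is lower than that for the fluoro member, 14.9 kcal/mol.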